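`CO[C:8]1=[CH:6][CH:1]=[CH:5]C1.O=C/[CH:7]=[CH:4]/Cl`

Student: How high is the barrier when these two molecules close onto each other, and what does the transition state look like?

Tutor: Let me begin with what a forecaster thought on seeing only the drawn structures. The forecaster reasoned that the methoxy group would make the diene rich in electrons. It reasoned that the diene end remote from that group, C5, should be the more nucleophilic one. On the alkene, the forecaster thought that the aldehyde group would pull density from C4, so C4 should be the more electrophilic end. The pairing at hand would then join the more nucleophilic diene carbon to the less electrophilic alkene carbon, and the forecaster judged that to be an electronic mismatch. For that reason it expected a barrier above that of an unsubstituted cyclic diene with a simple unsaturated aldehyde. The forecaster also expected unequal forming bonds: C5-C7 should be the shorter, and C8-C4 should be the longer, since the methoxy group and the chlorine were thought to repel each other. The forecaster pictured the diene bonds as only partly shifted, so the transition state should sit at the middle of the path.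

Now the structures themselves. To fix the names, partner A is `CO[C:8]1=[CH:6][CH:1]=[CH:5]C1`, which bears C1, C5, C6 and C8, and partner B is `O=C/[CH:7]=[CH:4]/Cl`, which bears C4 and C7. The methoxy group stands on C8, the chlorine on C4 and the aldehyde group on C7. Two bonds form: C8-C4 closes and C5-C7 closes. Within the diene, C8-C6 drops to a single bond, C1-C5 drops to a single bond, and C6-C1 rises to a double bond. In the alkene, C4-C7 drops to a single bond. The reacting atoms form a ring of six atoms at the transition state, in the exo arrangement, and the path runs in one stage.

Take the geometry of the saddle point bond by bond. The optimised structure has C8-C4 at 2.11 Å at the transition state. On this distance, the forecast of 2.45 Å for C8-C4 is 0.34 Å longer than the calculated value. The other new bond appears as C5-C7 at 2.28 Å. The forecast of 2.15 Å for C5-C7 is 0.13 Å shorter than the calculated value and counts as a hit. Side by side, C5-C7 at the transition state, 2.28 Å, is longer than C8-C4, 2.11 Å. The forecast that C5-C7 would be the shorter forming bond does not hold.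

Next comes the question of how far the bonding has come, and for that a convention is needed: charges are IAO charges and bond orders are Wiberg bond orders in the IAO basis, at B3LYP-D3(BJ)/def2-SVP. By that count, C8-C4 has made 44% of its change in bond order at the transition state, and C5-C7 has made 36% of its change in bond order. For the pair, on average the two forming bonds stand at 40% of their change in bond order. As to the place of the saddle point on the path, the blind forecast that the transition state would be central does not hold: the transition state is early.

Your question about the height remains. For the energies, barriers are counted from the separated molecules; unless something else is named they are given in free energy (harmonic, 1 atm), in the gas phase, at ωB97M-V/def2-TZVP//B3LYP-D3(BJ)/def2-SVP. The calculation finds a barrier in free energy (harmonic, 1 atm) above the separated molecules at ωB97M-V/def2-TZVP//B3LYP-D3(BJ)/def2-SVP in the gas phase that comes to 30.7 kcal/mol. Set against that number, the blind forecast of 26.0 kcal/mol for the barrier in free energy (harmonic, 1 atm) above the separated molecules at ωB97M-V/def2-TZVP//B3LYP-D3(BJ)/def2-SVP in the gas phase lies 4.7 kcal/mol under the calculated value.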